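`CC/C=[C:9](/[NH2+:3]c1ccc(Cl)cc1)[O-:6].[OH2:7]`

Two bonds have to form, H3-O7 and O6-H7, and two have to break, H3-N3 and O7-H7, on the way through `CC/C=[C:9](/[NH2+:3]c1ccc(Cl)cc1)[O-:6].[OH2:7]>>CC/C=[C:9](/[NH:3]c1ccc(Cl)cc1)[OH:6].[OH2:7]`. The step drawn here, read from left to right, is a proton transfer step of an addition of a nitrogen nucleophile to a heterocumulene (the proton moves in the zwitterion over one relay molecule). One partner, `CC/C=[C:9](\[O-:6])[NH2+:3]c1ccc(Cl)cc1`, carries a positive formal charge on N3 and a negative formal charge on O6, and both of these atoms are bonded to C9. N3 also holds H3, a second hydrogen and a chlorophenyl ring, while C9 bears a carbon-carbon double bond to a carbon that carries an ethyl group. The other partner, `[OH2:7]`, is a water molecule, with O7 bonded to H7 and to one further hydrogen. On the right-hand side, `CC/C=[C:9](\[OH:6])[NH:3]c1ccc(Cl)cc1` carries no formal charge: N3 keeps the ring and one hydrogen, and O6 now holds the former H7. The second species there, `[OH2:7]`, is again a water molecule, now with the former H3 on O7. H3 thus passes from N3 to O7 and H7 passes from O7 to O6, so O7 gives up one hydrogen and takes up another. The carbon-carbon double bond stands in the drawing on both sides. What is open is the position of the transition state, its height and the order of the bond changes.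

Energies and bond orders along the path need a convention. Unless something else is named, an energy here is an electronic energy at B3LYP-D3(BJ)/ma-def2-SVP (with p functions on hydrogen) in a conductor-like polarizable continuum model of water, and a barrier is counted from the complex of the two partners; the geometries were optimised in that medium too. The bond orders are of Wiberg's kind, in the IAO basis. Where does the transition state lie? The transition state comes at 41% of the stretch of the path in which the bonds change. How far have the bond changes come there? Judged by how far the bond changes have come at the transition state, 43% on average (under 40% early, over 60% late), the transition state is central; the per cent of the stretch says where it lies on the way, which is another measure. The atoms to look at here are H7 and H3, each with its old bond and its new one. At 41% of the stretch of the path in which the bonds change the electronic energy at B3LYP-D3(BJ)/ma-def2-SVP (with p functions on hydrogen) in a conductor-like polarizable continuum model of water is 7.6 kcal/mol above the complex of the two partners, with H3-O7 at 1.36 Å (bond order 0.32), O6-H7 at 1.17 Å (0.47), H3-N3 at 1.18 Å (0.56), O7-H7 at 1.25 Å (0.41). How high is the barrier? The step has a barrier of 7.6 kcal/mol in electronic energy above the complex of the two partners at B3LYP-D3(BJ)/ma-def2-SVP (with p functions on hydrogen) in a conductor-like polarizable continuum model of water, and beside it stands a barrier of 9.1 kcal/mol in electronic energy above the complex of the two partners at ωB97M-V/def2-TZVP//B3LYP-D3(BJ)/ma-def2-SVP (with p functions on hydrogen) in a conductor-like polarizable continuum model of water. And the two bonds to H3 at the transition state? H3-O7 and H3-N3 are about equally far along at the transition state. Do the bonds change together or one after the other? Along the path O6-H7 and O7-H7 change together. For the bonds to H3, H3-O7 is half changed at 47% of the stretch of the path in which the bonds change, and H3-N3 is half changed at 48% of that stretch. The path has a single stage. Then H3-N3 and O7-H7 are the bonds to look at: at 73% of the stretch of the path in which the bonds change the electronic energy at B3LYP-D3(BJ)/ma-def2-SVP (with p functions on hydrogen) in a conductor-like polarizable continuum model of water is 5.3 kcal/mol below the complex of the two partners, with H3-O7 at 1.00 Å (bond order 0.72), O6-H7 at 1.00 Å (0.70), H3-N3 at 1.71 Å (0.15), O7-H7 at 1.59 Å (0.17). At 73% of that stretch the path is not yet at its end: the energy there lies 5.7 kcal/mol above the minimum at the product end of the path. The calculation gives a reaction energy of -11.0 kcal/mol in electronic energy between the minima at the two ends of the path at B3LYP-D3(BJ)/ma-def2-SVP (with p functions on hydrogen) in a conductor-like polarizable continuum model of water.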